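`C[C:5](C)=[CH:2]Br.Fc1cc(F)cc([C:3](=[O:8])[O:10][OH:4])c1>>C[C:5]1(C)[C@H:2](Br)[O:4]1.Fc1cc(F)cc([C:3]([OH:8])=[O:10])c1`

`C[C:5](C)=[CH:2][N+](=O)[O-].Fc1cc(F)cc([C:3](=[O:8])[O:10][OH:4])c1>>C[C:5]1(C)[C@@H:2]([N+](=O)[O-])[O:4]1.Fc1cc(F)cc([C:3]([OH:8])=[O:10])c1`

Taken from left to right as drawn, the one reaction is an epoxidation of an alkene by a peracid (the Prilezhaev reaction) and so is the other.

The two structures differ at one place: the bromo member has a bromine atom on C2, and the nitro member has a nitro group there, bonded through its nitrogen. On the left-hand side of each reaction stand two molecules. One is an alkene in which a double bond joins C5, bearing two methyl groups, to C2, bearing one hydrogen and the changed group. The other is a peracid whose aromatic ring carries two fluorine atoms; in its peroxy chain C3 is bonded to O10, O10 to O4, and O4 to H4, while O8 is the carbonyl oxygen on C3. On the right-hand side stand an epoxide and a carboxylic acid. The epoxide has a three-membered ring of two carbons and one oxygen. In both reactions the right-hand side has three bonds that the left-hand side lacks: C5-O4 and C2-O4, which close this ring, and H4-O8, the hydroxyl bond of the acid. O4-H4 and O4-O10 are gone. C5-C2 drops to a single bond, C3-O8 drops to a single bond, and O10-C3 rises to a double bond. The changed group stands on C2 on both sides: on a carbon of the double bond on the left, on a ring carbon on the right. It is thus bonded directly to an atom whose bonds change.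

Reactants and products keep their gas-phase structures, and the solvent model is applied to these in a single-point calculation; both reaction energies are defined alike: the difference between the separate, relaxed molecules of the two sides, with the left-hand side subtracted; the four reaction energies are electronic energies, computed at B3LYP-D3(BJ)/def2-SVP; lower means more negative or less positive, and a lower member is named only where the two differ by more than 1.0 kcal/mol. In the gas phase the bromo member shows a reaction energy of -51.8 kcal/mol, the nitro member one of -50.6 kcal/mol: the bromo member is lower in reaction energy by 1.2 kcal/mol. For the reaction energy in a conductor-like polarizable continuum model of toluene the calculation returns -53.3 kcal/mol for the bromo member and -51.6 kcal/mol for the nitro member, so that the bromo member lies 1.7 kcal/mol lower. The difference, the nitro member's reaction energy less the bromo member's, is what a formal exchange would cost or give: the nitro member's reaction forwards together with the bromo member's backwards. The shifts from the gas phase to the conductor-like model of toluene are -1.5 kcal/mol (the bromo member) and -1.0 kcal/mol (the nitro member); the difference between the two changes by 0.5 kcal/mol, from +1.2 kcal/mol to +1.7 kcal/mol. For 570 pairs from 412 reactions of the class, 0.2 kcal/mol is the median size of a difference's change, 1.5 kcal/mol that of a reaction energy's shift; in eight pairs out of ten the change is 0.5 kcal/mol or less; a lower member can be named in the gas phase in 314 pairs: in the conductor-like model of toluene the same member is lower in 302, the other in none, and the call is too close in 12; this pair was itself counted. In the case of one more pair from this class, the difference in the gas phase serves as the estimate in the conductor-like model of toluene, to within 0.5 kcal/mol eight times out of ten; in 302 of the 314 ranked pairs the lower member stays the same; single reaction energies are shifted at least twice as much, 1.5 kcal/mol against 0.2 kcal/mol in the median; the counts compare one setting with the other and give no verdict on the continuum model. For this pair the rule is off by 0.5 kcal/mol, a miss within the 0.5 kcal/mol that covers eight pairs in ten; in the gas phase as in the conductor-like model of toluene, the lower reaction energy belongs to the bromo member.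

How often such an estimate holds was counted on some computed cases of the class; for further cases it may hold less often.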